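Let us put the bonds on the board, reading them off `Fc1cc(F)cc(-c2ccc[c:5]([N:6]=[N+:4]=[N-:7])[n:2]2)c1>>Fc1cc(F)cc(-c2ccc[c:5]3[n:6][n:4][n:7][n:2]23)c1`. N2-N7 forms: the ring nitrogen N2 takes up N7, the terminal nitrogen of the azide group on C5. C5-N6 gains double-bond character, and N4-N7 gives up bond order. Nothing on our list breaks outright. We can trace the new ring with a finger: start at C5, go through N6, N4 and N7, and come home through N2. The drawn product carries a five-membered ring of one carbon and four nitrogens, fused to the six-membered ring. The difluorophenyl group stays attached to the same ring carbon on both sides of the arrow.

The step drawn here, read from left to right, is an azide-tetrazole ring closure.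

So what stands between these two structures? How high is the saddle point, and when one of us says "the barrier", which number is meant? Does that number stay put when we change the level? Let us fix our convention before we quote anything. Energies are given in electronic energy at ωB97M-V/def2-TZVP//B3LYP-D3(BJ)/def2-SVP in the gas phase, unless something else is named, and a barrier is counted from the reactant at its lowest located minimum. Our working figure for the climb is a barrier in electronic energy above the reactant at its lowest located minimum at ωB97M-V/def2-TZVP//B3LYP-D3(BJ)/def2-SVP in the gas phase that comes to 20.4 kcal/mol.

Now we leave every structure alone on the board and swap only the method that assigns the energies. With the saddle point and the minima on both sides kept as optimised at B3LYP-D3(BJ)/def2-SVP, the barrier in electronic energy above the reactant at its lowest located minimum in the gas phase comes to 21.2 kcal/mol at B3LYP-D3(BJ)/def2-SVP, 22.5 kcal/mol at M06-2X/6-311+G(d,p), 21.4 kcal/mol at PBE0-D3(BJ)/def2-SVP and 20.4 kcal/mol at ωB97M-V/def2-TZVP. Those are four numbers for one saddle point. Let us take the geometry's own level as the reference and look at the shifts one at a time. Going from B3LYP-D3(BJ)/def2-SVP to M06-2X/6-311+G(d,p)//B3LYP-D3(BJ)/def2-SVP, in electronic energy in the gas phase, raises the barrier, counted from the reactant at its lowest located minimum, by 1.3 kcal/mol. Now the second comparison, on the same structures. Going from B3LYP-D3(BJ)/def2-SVP to PBE0-D3(BJ)/def2-SVP//B3LYP-D3(BJ)/def2-SVP, in electronic energy in the gas phase, moves the barrier, counted from the reactant at its lowest located minimum, by 0.2 kcal/mol, which counts as about the same.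

Where does the closure lead, once the ring stands? We read the end of the path twice, starting from the geometry's own level. This step ends with a 4.1 kcal/mol reaction energy in electronic energy between the minima at the two ends of the path at B3LYP-D3(BJ)/def2-SVP in the gas phase. The closure shows a -1.7 kcal/mol reaction energy in electronic energy between the minima at the two ends of the path at ωB97M-V/def2-TZVP//B3LYP-D3(BJ)/def2-SVP in the gas phase.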